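`COC[C:7](=[O:6])[C:3]1=[C:9]([CH3:4])CCC1>>COC/[C:7]([OH:6])=[C:3]1\CCC[C:9]1=[CH2:4]`

`Fc1cccc([C:7]([C:3]2=[C:9]([CH3:4])CCC2)=[O:6])c1>>Fc1cccc(/[C:7](=[C:3]2\CCC[C:9]2=[CH2:4])[OH:6])c1`

Each of the two reactions drawn here, read from left to right, is a [1,5] sigmatropic shift of hydrogen from a methyl group, cis to the carbonyl group, to the oxygen of an enone or enal, giving a dienol.

The single change between the two structures is the group on C7: a methoxymethyl group in the methoxymethyl member, a 3-fluorophenyl group in the 3-fluorophenyl member. The rest of the two reactants is the same. Each reactant is a ketone whose carbonyl carbon C7 bears O6 and is joined to C3, a carbon of a cyclopentene ring. The ring has five carbon atoms. C3 is double-bonded to its ring neighbour C9, and C9 carries the methyl carbon C4.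

In both members H4 passes from C4 to O6: the bond H4-O6 forms and the bond H4-C4 breaks, in the same step. Along the chain between these two atoms, C7-O6 drops to a single bond, C3-C7 rises to a double bond, C9-C3 drops to a single bond and C4-C9 rises to a double bond.

The changed group is bonded directly to C7, an atom of both C7-O6 and C3-C7, and C7 stands next to O6, the atom that receives H4. The atoms of the group itself have no part in the bonds drawn as changing. The methoxymethyl group is attached through its methylene carbon, which bears the methoxy oxygen; the 3-fluorophenyl group is attached through a ring carbon, with fluorine at the meta position.

Each product is a dienol. O6 and H4 form a hydroxyl group on C7, C7 is double-bonded to C3, and C4 is a methylene end double-bonded to C9. The five-membered ring stays closed, and the changed group stays on C7.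

A barrier means, for both members, the height above the reactant at its lowest located minimum; the numbers compared are electronic energies at B3LYP-D3(BJ)/def2-SVP; which barrier is the lower is said only for gaps over 1.0 kcal/mol; one set of geometries, from the gas phase, serves both media.

The methoxymethyl member comes to a barrier of 29.3 kcal/mol in the gas phase, the 3-fluorophenyl member to one of 28.1 kcal/mol, a gap of 1.2 kcal/mol with the 3-fluorophenyl member as the lower.

For the methoxymethyl member the barrier in a conductor-like polarizable continuum model of acetonitrile is 30.2 kcal/mol, for the 3-fluorophenyl member it is 29.5 kcal/mol; the gap, 0.7 kcal/mol, is too close to call.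

From the gas phase to the conductor-like model of acetonitrile the methoxymethyl member's barrier moves by +0.9 kcal/mol and the 3-fluorophenyl member's by +1.4 kcal/mol; the gap between the two, counted as the 3-fluorophenyl member's barrier less the methoxymethyl member's, changes from -1.2 kcal/mol to -0.7 kcal/mol, by 0.5 kcal/mol.

Across 148 counted pairs of 120 reactions in this class, a gap moves by 0.2 kcal/mol in the median where a barrier moves by 1.1 kcal/mol (sizes alone), and by 0.4 kcal/mol or less in eight pairs of ten; taken over the 54 pairs whose gap is called in the gas phase: the same order in the conductor-like model of acetonitrile in 44, the other order in none, too close to call in 10; the class's count takes in this pair too.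

Should a further pair of this class come up, carry the gap over from the gas phase to the conductor-like model of acetonitrile unchanged and allow 0.4 kcal/mol, which covers eight cases of ten; a single barrier is another matter: its median move, 1.1 kcal/mol, is at least twice the gap's, 0.2 kcal/mol; the 0.4 kcal/mol comes from the spread of the gaps' moves and says nothing of the error of the continuum model.

The gap of this pair moves by 0.5 kcal/mol, which lies beyond the 0.4 kcal/mol that covers eight cases of ten; the 3-fluorophenyl member has the lower barrier in the gas phase; in the conductor-like model of acetonitrile the two are too close to call.

How often such an estimate holds was counted on some computed cases of the class; for further cases it may hold less often.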